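`CO[c:9]1[cH:5][cH:7]o[cH:4]1.COC(=O)[CH:1]=[O:2]>>COC(=O)[C@@H:1]1[C@H:7]2O[C@H:4]([C:9](OC)=[CH:5]2)[O:2]1`

`CO[c:9]1[cH:5][cH:7]o[cH:4]1.C[CH:1]=[O:2]>>CO[C:9]1=[CH:5][C@H:7]2O[C@@H:4]1[O:2][C@H:1]2C`

As drawn, from left to right, either reaction is a hetero-Diels-Alder reaction of a diene with a heterodienophile.

The single change between the two structures is the group on C1: the methoxycarbonyl member carries a methoxycarbonyl group there, the methyl member a methyl group. C1 is the aldehyde carbon of the partner, doubly bonded to O2 and carrying one hydrogen. The partner is methyl glyoxylate in the methoxycarbonyl member and acetaldehyde in the methyl member. The other molecule is the same in both: a furan with a methoxy group on C9. Around its ring, C4 and C7 are the two carbons bonded to the ring oxygen, C9 is joined to C4, and C5 stands between C9 and C7. Two bonds form, C7-C1 and C4-O2. The changed group therefore sits directly on an atom that gains a bond. No atom leaves either molecule: C1-O2, C7-C5 and C9-C4 each drop to a single bond, and C5-C9 rises to a double bond. Each product is a bridged bicycle: a new six-membered ring of C1, C7, C5, C9, C4 and O2, spanned between C7 and C4 by the old furan oxygen, with the methoxy group on the alkene carbon C9.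

Which barrier is the lower is said only for gaps over 1.0 kcal/mol; the energies at both levels rest on the geometries optimised at B3LYP-D3(BJ)/def2-SVP; for either member a barrier is the height above the separated molecules; the numbers compared are electronic energies in the gas phase.

At M06-2X/def2-TZVP one finds a barrier of 14.8 kcal/mol for the methoxycarbonyl member and of 27.1 kcal/mol for the methyl member, a gap of 12.3 kcal/mol with the methoxycarbonyl member as the lower.

The methoxycarbonyl member comes to a barrier of 14.0 kcal/mol at ωB97M-V/def2-TZVP, the methyl member to one of 26.1 kcal/mol: the two lie 12.1 kcal/mol apart, and the methoxycarbonyl member has the lower barrier.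

Going from M06-2X/def2-TZVP to ωB97M-V/def2-TZVP, the barrier of the methoxycarbonyl member moves by -0.8 kcal/mol, that of the methyl member by -1.0 kcal/mol; with its sign, as the methyl member's barrier less the methoxycarbonyl member's, the gap reads +12.3 kcal/mol and then +12.1 kcal/mol: a move of 0.2 kcal/mol.

For the 527 pairs counted in this class, which 530 reactions make up, 0.5 kcal/mol is the median size of a barrier's move and 0.2 kcal/mol that of a gap's; eight of ten gaps move by 0.4 kcal/mol or less; where the gap is called at M06-2X/def2-TZVP, in 379 pairs, the order holds at ωB97M-V/def2-TZVP in 361, turns in none and is too close to call in 18; this pair is among those counted.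

With a further pair of the class in view, the gap at ωB97M-V/def2-TZVP is usually found within 0.4 kcal/mol of the gap at M06-2X/def2-TZVP; a barrier by itself moves by 0.5 kcal/mol in the median, at least twice as far as a gap (0.2 kcal/mol); none of these numbers says how accurate either level is.

Here the gap moves by 0.2 kcal/mol, which is within the allowance of 0.4 kcal/mol; the order of the two holds, with the methoxycarbonyl member the lower at M06-2X/def2-TZVP as at ωB97M-V/def2-TZVP.

How often such an estimate holds was counted on some computed cases of the class; for further cases it may hold less often.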